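In `C/[CH:4]=[N+:2](/C)[O-:5].N#CC[N:8]=[CH2:1]>>C[C@H:4]1[N:2](C)[O:5][N:8](CC#N)[CH2:1]1`, two bonds have to be made, C4-C1 and O5-N8. C4-N2 drops to a single bond and C1-N8 drops to a single bond, and both pairs of atoms stay joined in the product. As drawn, from left to right, this step is a 1,3-dipolar cycloaddition of a nitrone to an imine. This way round is computed here as a rival to the other one; whether partners of these two kinds take it in an experiment is not said here. The nitrone supplies C4, N2 and O5, and the imine supplies C1 and N8. C4 carries a methyl group, N2 carries a methyl group as well, and N8 carries the cyanomethyl group. The drawn product is a five-membered ring in which two nitrogens flank one oxygen. The transition state between these structures has the exo shape.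

How high is that saddle point? From which minimum or pair of molecules is its height counted, and how far does the number move when the energy method changes on the same structures?

The level is ωB97M-V/def2-TZVP//B3LYP-D3(BJ)/def2-SVP in the gas phase and the energies are given in electronic energy, unless something else is named; a barrier is counted from the separated molecules. The calculation gives a barrier of 20.7 kcal/mol in electronic energy above the separated molecules at ωB97M-V/def2-TZVP//B3LYP-D3(BJ)/def2-SVP in the gas phase. A second starting point exists: the two partners form a complex, the minimum at the reactant end of the path. The same saddle point has a barrier of 28.0 kcal/mol in electronic energy above the complex of the two partners at ωB97M-V/def2-TZVP//B3LYP-D3(BJ)/def2-SVP in the gas phase. Counted from the complex of the two partners the barrier in electronic energy at B3LYP-D3(BJ)/def2-SVP in the gas phase is 11.2 kcal/mol higher than counted from the separated molecules. One caution: in a basis of this size each partner borrows the other's basis functions once the two are close, which lowers the complex and the transition state by a few kcal/mol against the separated molecules (basis-set superposition).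

The next question concerns the method alone. The structures stay fixed while the energy is evaluated anew. Side by side, the barrier in electronic energy above the separated molecules in the gas phase, always with the saddle point and the minima on both sides as optimised at B3LYP-D3(BJ)/def2-SVP, comes to 13.5 kcal/mol at B3LYP-D3(BJ)/def2-SVP, 20.6 kcal/mol at B3LYP/6-31G(d), 22.1 kcal/mol at M06-2X/def2-TZVP, 21.2 kcal/mol at ωB97X-D/def2-TZVP and 20.7 kcal/mol at ωB97M-V/def2-TZVP. How large is each shift? In electronic energy in the gas phase, the change from B3LYP-D3(BJ)/def2-SVP to B3LYP/6-31G(d)//B3LYP-D3(BJ)/def2-SVP raises the barrier, counted from the separated molecules, by 7.1 kcal/mol. Likewise, in electronic energy in the gas phase, the change from B3LYP-D3(BJ)/def2-SVP to M06-2X/def2-TZVP//B3LYP-D3(BJ)/def2-SVP raises the barrier, counted from the separated molecules, by 8.6 kcal/mol. Finally, in electronic energy in the gas phase, the change from B3LYP-D3(BJ)/def2-SVP to ωB97X-D/def2-TZVP//B3LYP-D3(BJ)/def2-SVP raises the barrier, counted from the separated molecules, by 7.7 kcal/mol.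

Where does the step lead once the ring has closed? The step has a 7.1 kcal/mol reaction energy in electronic energy between the minima at the two ends of the path at ωB97M-V/def2-TZVP//B3LYP-D3(BJ)/def2-SVP in the gas phase. The path shows a 12.8 kcal/mol reaction energy in electronic energy between the minima at the two ends of the path at B3LYP-D3(BJ)/def2-SVP in the gas phase.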